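`CCC[Si:7](C)(C)[CH2:2][C:9]#[N:8]`

Silicon Si7 carries two methyl groups and a propyl chain, and its fourth bond goes to the methylene carbon C2. C2 is bonded to C9, the carbon of a cyano group, and N8 stands at the far end of that group. The reaction as drawn is `CCC[Si:7](C)(C)[CH2:2][C:9]#[N:8]>>CCC[Si:7](C)(C)[N:8]=[C:9]=[CH2:2]`.

As drawn, from left to right, this step is a 1,3 shift of silicon from carbon to nitrogen in alpha-silyl nitriles.

Four bonds are in play. Si7-C2 breaks and Si7-N8 forms, while C2-C9 rises to a double bond and C9-N8 drops to a double bond.

How high should this step stand? The forecaster pictured a ring closing over Si7, C2, C9 and N8. Silicon would have to bond to C2 and N8 at once, and the linear nitrile would have to bend until N8 came within reach. The forecaster reasoned that the old silicon-carbon bond would be partly broken before the new bond was well formed. It concluded that these demands should add up to a high barrier.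

Where should the product lie? The forecaster reasoned that the new silicon-nitrogen bond should be stronger than the lost silicon-carbon bond. It argued that trading the nitrile triple bond for two cumulated double bonds should cost pi bond strength. It concluded that the product should lie somewhat above the reactant.

What does the climb come to? Unless something else is named, barriers are counted from the reactant at its lowest located minimum and given in electronic energy, in the gas phase, at ωB97M-V/def2-TZVP//B3LYP-D3(BJ)/def2-SVP. The calculation finds a barrier of 53.1 kcal/mol above the reactant at its lowest located minimum, in electronic energy at ωB97M-V/def2-TZVP//B3LYP-D3(BJ)/def2-SVP in the gas phase. The blind forecast of 35.0 kcal/mol for the barrier in electronic energy above the reactant at its lowest located minimum at ωB97M-V/def2-TZVP//B3LYP-D3(BJ)/def2-SVP in the gas phase came out 18.1 kcal/mol too low.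

Does that figure stay put from one kind of energy to the next? The first entry on that road is a barrier of 51.8 kcal/mol above the reactant at its lowest located minimum, in electronic energy with zero-point energy at ωB97M-V/def2-TZVP//B3LYP-D3(BJ)/def2-SVP in the gas phase. The enthalpy of activation is the enthalpy difference between the saddle point and the reactant, that is, the electronic energy plus the zero-point and thermal terms. Next comes a barrier of 51.4 kcal/mol above the reactant at its lowest located minimum, in enthalpy at ωB97M-V/def2-TZVP//B3LYP-D3(BJ)/def2-SVP in the gas phase. The climb then stands at a barrier of 52.6 kcal/mol above the reactant at its lowest located minimum, in free energy (harmonic, 1 atm) at ωB97M-V/def2-TZVP//B3LYP-D3(BJ)/def2-SVP in the gas phase. Then comes a barrier of 52.5 kcal/mol above the reactant at its lowest located minimum, in free energy (low modes after Grimme, 1 atm) at ωB97M-V/def2-TZVP//B3LYP-D3(BJ)/def2-SVP in the gas phase. The standard state brings a barrier of 52.6 kcal/mol above the reactant at its lowest located minimum, in free energy (harmonic, 1 M) at ωB97M-V/def2-TZVP//B3LYP-D3(BJ)/def2-SVP in the gas phase, and also a barrier of 52.5 kcal/mol above the reactant at its lowest located minimum, in free energy (low modes after Grimme, 1 M) at ωB97M-V/def2-TZVP//B3LYP-D3(BJ)/def2-SVP in the gas phase.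

What do other methods make of the same structures? Level after level on the same structures (the saddle point and the minima on both sides, from B3LYP-D3(BJ)/def2-SVP), the barrier in electronic energy above the reactant at its lowest located minimum in the gas phase reads 55.5 kcal/mol at B3LYP-D3(BJ)/def2-SVP, 56.6 kcal/mol at B3LYP/6-31G(d), 54.8 kcal/mol at PBE0-D3(BJ)/def2-SVP, 57.9 kcal/mol at ωB97X-D/6-311+G(d,p) and 53.1 kcal/mol at ωB97M-V/def2-TZVP. Each can be set against the method of the geometry. In electronic energy in the gas phase, the change from B3LYP-D3(BJ)/def2-SVP to B3LYP/6-31G(d)//B3LYP-D3(BJ)/def2-SVP raises the barrier, counted from the reactant at its lowest located minimum, by 1.1 kcal/mol. In electronic energy in the gas phase, the change from B3LYP-D3(BJ)/def2-SVP to PBE0-D3(BJ)/def2-SVP//B3LYP-D3(BJ)/def2-SVP moves the barrier, counted from the reactant at its lowest located minimum, by 0.7 kcal/mol: the two values count as about the same. In electronic energy in the gas phase, the change from B3LYP-D3(BJ)/def2-SVP to ωB97X-D/6-311+G(d,p)//B3LYP-D3(BJ)/def2-SVP raises the barrier, counted from the reactant at its lowest located minimum, by 2.4 kcal/mol.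

Where does the step lead? The path shows a 7.4 kcal/mol reaction energy between the minima at the two ends of the path, in electronic energy at B3LYP-D3(BJ)/def2-SVP in the gas phase. The step costs an 8.9 kcal/mol reaction energy between the minima at the two ends of the path, in electronic energy at ωB97M-V/def2-TZVP//B3LYP-D3(BJ)/def2-SVP in the gas phase. The two species show an 8.4 kcal/mol reaction energy between the reactant and the product, each at its lowest located minimum, in electronic energy at ωB97M-V/def2-TZVP//B3LYP-D3(BJ)/def2-SVP in the gas phase. The blind forecast of 5.0 kcal/mol for the reaction energy in electronic energy between the reactant and the product, each at its lowest located minimum at ωB97M-V/def2-TZVP//B3LYP-D3(BJ)/def2-SVP in the gas phase came out 3.4 kcal/mol too low.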